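The question: `[CH2:9]=[N+:4]=[N-:7]` and `C[Si](C)(C)C[C:8]#[CH:1]` can join in two orientations, so what sets the two paths apart at their transition states, and what barrier does each path have?

Both paths begin from these same two molecules, and they differ in which ends are paired. In the three-atom chain, C9 is the carbon, N7 is the terminal nitrogen and N4 is the central nitrogen between them. Of the two carbons of the triple bond, C8 is the substituted carbon, carrying a methylene group with the trimethylsilyl group on it, and C1 carries hydrogen.

The substituted carbon at nitrogen path, `[CH2:9]=[N+:4]=[N-:7].C[Si](C)(C)C[C:8]#[CH:1]>>C[Si](C)(C)C[C:8]1=[CH:1][CH2:9][N:4]=[N:7]1`, forms C9-C1 and N7-C8. The substituted carbon at carbon path, `[CH2:9]=[N+:4]=[N-:7].C[Si](C)(C)C[C:8]#[CH:1]>>C[Si](C)(C)C[C:8]1=[CH:1][N:7]=[N:4][CH2:9]1`, forms C9-C8 and N7-C1. Each product holds a five-membered ring. In `C[Si](C)(C)C[C:8]1=[CH:1][CH2:9][N:4]=[N:7]1` the substituted carbon C8 is bonded to N7, and in `C[Si](C)(C)C[C:8]1=[CH:1][N:7]=[N:4][CH2:9]1` it is bonded to C9, with C1 now bonded to N7. In both drawn products C9-N4 drops to a single bond, and the triple bond between C1 and C8 ends as a double bond.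

Two matters are open. How far has each path come at its transition state, and what charges do C1 and C8 carry there? What barrier does each path have, and how do the two products compare in energy?

At each transition state the reacting atoms form a ring of five atoms. For the measures used here, the charges are IAO charges and the bond orders are of Wiberg's kind, in the IAO basis, at B3LYP-D3(BJ)/def2-SVP. Along the reaction coordinate, the transition state is early in both paths. Set side by side at the saddle point, the two paths are about the same in the mean share of their change in bond order that the two forming bonds have made, the charge on C9, the charge on N7 and the synchronicity, all at the transition state.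

What differs is the partner of each carbon of the triple bond: C1 meets C9 and C8 meets N7 on the substituted carbon at nitrogen path, and the partners swap on the substituted carbon at carbon path. The substituted carbon at nitrogen path has C1 with a charge of -0.27 e at the transition state of the substituted carbon at nitrogen path and C8 with a charge of -0.05 e. The substituted carbon at carbon path has C8 with a charge of -0.05 e at the transition state of the substituted carbon at carbon path and C1 with a charge of -0.28 e.

Now the energies, where the level is ωB97M-V/def2-TZVP//B3LYP-D3(BJ)/def2-SVP in the gas phase and the energies are given in electronic energy, unless something else is named; a barrier is counted from the separated molecules. Turning to the barriers of the two paths, going from the substituted carbon at nitrogen path to the substituted carbon at carbon path raises the barrier in electronic energy above the separated molecules at ωB97M-V/def2-TZVP//B3LYP-D3(BJ)/def2-SVP in the gas phase by 1.8 kcal/mol, from 17.1 kcal/mol to 18.9 kcal/mol. On these barriers, the substituted carbon at nitrogen path is favoured over the substituted carbon at carbon path, of the paths computed.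

For the two ring products, the reaction energy in electronic energy between the separate, relaxed molecules of the two sides at ωB97M-V/def2-TZVP//B3LYP-D3(BJ)/def2-SVP in the gas phase on the substituted carbon at nitrogen path, -56.8 kcal/mol, is lower than that on the substituted carbon at carbon path, -55.4 kcal/mol. To see the gap against a second method, the barrier in electronic energy above the separated molecules at B3LYP-D3(BJ)/def2-SVP in the gas phase on the substituted carbon at nitrogen path, 13.5 kcal/mol, is lower than that on the substituted carbon at carbon path, 15.4 kcal/mol.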